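`[n:6]1(c(-c2ccccc2C(F)(F)F)n[n:7][c:5]1-[c:1]1[c:3]([CH3:2])ccc2ccc[cH:4][c:9]21)[CH3:8]`

A: How high is the barrier when this molecule turns about C1-C5? Here it is: `[n:6]1(c(-c2ccccc2C(F)(F)F)n[n:7][c:5]1-[c:1]1[c:3]([CH3:2])ccc2ccc[cH:4][c:9]21)[CH3:8]`

B: The source of both energies and geometries is OrbMol v2 (a neural network potential).

A: Let us read the structure first. A naphthalene is bonded through its C1 to C5 of a five-membered triazole ring. The other carbon of that triazole carries a phenyl ring, and a trifluoromethyl group sits on the phenyl carbon beside that link.

B: What happens here is the passage of two linked aromatic rings through a common plane.

A: Which atoms sit on either side of the axis, and what do they carry?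

B: Around C1-C5, C3 bears a methyl group, C9 belongs to a fused ring, N6 bears a methyl group and N7 is bare. The named hydrogens belong to this region too: H2 sits on the group at C3, H8 on the group at N6, and H4 on the ring carbon bonded to C9.

A: Which way round does the passage go?

B: Going through the plane brings C3 past N7 and C9 past N6. The passage with C3 facing N6 was not computed.

A: That leaves the shape open. How far do the ring planes come together on the way through?

B: The angle between the two ring planes is about 70° in the form it leaves, 18° at the saddle and about 80° in the form it reaches. At the saddle point the dihedral angle C3-C1-C5-N6 comes to 169°

A: And which contacts are the tightest on each edge?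

B: On the edge where C3 faces N7, the closest contact at the saddle point is H2···N7 at 2.41 Å. At the saddle point, where C9 meets N6, H4···H8 is down to 1.89 Å.

A: Does the frame around the axis give way?

B: In the form it leaves the angle C9-C1-C5 is 119°, at the transition state 126°, in the form it reaches 119°. C1-C5 runs from 1.48 Å in the form it leaves to 1.50 Å at the transition state and to 1.48 Å in the form it reaches.

A: Before the energies, what stands behind the numbers?

B: The potential approximates ωB97M-V with def2-TZVPD.

A: Then back to my first question, the height of the climb.

B: Barriers count from the starting minimum, as gas-phase electronic energy, except where stated. The climb from the first minimum costs a 24.3 kcal/mol barrier in electronic energy. The path began from one starting conformer.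

A: And what is the figure in free energy?

B: The same climb carries 26.7 kcal/mol as the free energy of activation at 298 K (low modes treated after Grimme).

A: How do the two ends of the path compare?

B: End minus start is 0.4 kcal/mol in electronic energy, too little to call one the lower. The free energy of the step at 298 K comes to -0.1 kcal/mol.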